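`Fc1ccccc1[C:5]#[N+:3][S-:4].FC(F)(F)[C:8]#[CH:7]>>Fc1ccccc1-[c:5]1[n:3][s:4][cH:7][c:8]1C(F)(F)F`

`COC(OC)[C:5]#[N+:3][S-:4].FC(F)(F)[C:8]#[CH:7]>>COC(OC)[c:5]1[n:3][s:4][cH:7][c:8]1C(F)(F)F`

The two reactions shown share their class: either one, taken from left to right as drawn, is a 1,3-dipolar cycloaddition of a nitrile sulfide to an alkyne.

Same in both reactions: the alkyne, with the trifluoromethyl group on C8 and a hydrogen on C7, and the nitrile sulfide unit of C5, N3 and S4. Left-hand side of each member: two separate molecules. One is the nitrile sulfide, with C5 triple-bonded to N3, a positive formal charge on N3 and a negative one on S4. The other is the alkyne, with C8 triple-bonded to C7. Right-hand side of each member: one molecule, built on a five-membered ring that runs C5, N3, S4, C7, C8 and back to C5. Two bonds form, C5-C8 and S4-C7, and they close the ring. Nothing is drawn as broken, but C5-N3 and C8-C7 are ring bonds on the right-hand side, with their triple bonds gone. The formal charges on N3 and S4 are gone as well.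

The one changed group sits on C5. In the 2-fluorophenyl member it is a benzene ring attached through one ring carbon, with fluorine on the neighbouring ring carbon. In the dimethoxymethyl member it is a single carbon carrying one hydrogen and two methoxy groups. On the left-hand side the group stands directly on C5, an atom whose bonds change, with S4 at the far end of the unit. On the right-hand side it stands on that same atom, now a ring atom with N3 and C8 as neighbours, and S4 and C7 lie further off.

Right-hand side less left-hand side, taken between the separate, relaxed molecules of the two sides: that is either member's reaction energy; neither the kind of energy nor the level changes: each number is an electronic reaction energy at B3LYP-D3(BJ)/def2-SVP; which member has the lower, that is the more negative, reaction energy is said only for differences above 1.0 kcal/mol; structures are not part of the comparison: reactants and products are the gas-phase ones in both media.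

In the gas phase the 2-fluorophenyl member shows a reaction energy of -84.1 kcal/mol, the dimethoxymethyl member one of -90.6 kcal/mol: a difference of 6.5 kcal/mol, and the dimethoxymethyl member lies lower.

Taken in a conductor-like polarizable continuum model of toluene, the reaction energy is -82.8 kcal/mol in the 2-fluorophenyl member's case and -89.0 kcal/mol in the dimethoxymethyl member's: a difference of 6.2 kcal/mol, and the dimethoxymethyl member lies lower.

Run the dimethoxymethyl member's reaction forwards and the 2-fluorophenyl member's backwards, on paper: the energy of that exchange is the dimethoxymethyl member's reaction energy less the 2-fluorophenyl member's.

The shifts from the gas phase to the conductor-like model of toluene are +1.3 kcal/mol (the 2-fluorophenyl member) and +1.6 kcal/mol (the dimethoxymethyl member); with its sign, the difference is -6.5 kcal/mol before and -6.2 kcal/mol after the change, 0.3 kcal/mol apart.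

The count for this class covers 363 pairs built from 281 reactions: this change of medium shifts a reaction energy by 1.8 kcal/mol and the difference within a pair by 0.2 kcal/mol, median sizes; in eight pairs out of ten the difference changes by at most 0.6 kcal/mol; a lower member can be named in the gas phase in 186 pairs: in the conductor-like model of toluene the same member is lower in 176, the other in none, and the call is too close in 10; this pair was itself counted.

If the pair is a new one of this class, the difference in the gas phase serves as the estimate in the conductor-like model of toluene, to within 0.6 kcal/mol eight times out of ten; of the 186 ranked pairs the ranking survives in 176; for a single reaction energy the median shift is 1.8 kcal/mol, two times the difference's 0.2 kcal/mol or more; what is measured is the change of medium, not the error of the continuum model.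

This pair's own difference changes by 0.3 kcal/mol between the two settings, within the rule's 0.6 kcal/mol; and the dimethoxymethyl member keeps the lower reaction energy from the gas phase to the conductor-like model of toluene.

How often such an estimate holds was counted on some computed cases of the class; for further cases it may hold less often.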